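Two reactions to keep side by side: `C1CC1[N+:6](=[CH2:1])[O-:2].COCC[C:8]#[CH:5]>>COCC[C:8]1=[CH:5][CH2:1][N:6](C2CC2)[O:2]1` and `C1CC1[N+:6](=[CH2:1])[O-:2].CCOC(=O)C[C:8]#[CH:5]>>CCOC(=O)C[C:8]1=[CH:5][CH2:1][N:6](C2CC2)[O:2]1`. The left-hand partner is shared, `[CH2:1]=[N+:6]([O-:2])C1CC1`. In it C1 is a bare methylene end, O2 carries the formal negative charge, and N6 carries the formal positive charge and a cyclopropyl ring. Nothing on these three atoms varies. The other partner is a terminal alkyne, `[CH:5]#[C:8]CCOC` in one member and `[CH:5]#[C:8]CC(=O)OCC` in the other. C5 carries a hydrogen and keeps it in the product. C8 carries a methylene in both members. What differs is the group on that methylene: methoxymethyl in one member, ethoxycarbonyl in the other.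

Now the drawn changes. C1-C5 forms and O2-C8 forms, and a ring of five atoms closes, holding C1, C5, C8, O2 and N6. C1-N6 drops to a single bond. C5-C8 is triple in the alkyne and double in the product. So the position of the change is this: C8 is a reacting atom, the methylene is next to it, and the varied group stands one atom out from there, on no reacting atom at all.

Open points for these notes: does a change placed off the reacting atoms reach the barrier at all, and in which direction? Does anything move at the transition state? Does the end of the step move?

The level is ωB97M-V/def2-TZVP//B3LYP-D3(BJ)/def2-SVP in the gas phase, the energies are given in electronic energy and a barrier is counted from the separated molecules, unless something else is named. For this one change in the group, from the methoxymethyl member to the ethoxycarbonyl member the barrier in electronic energy above the separated molecules at ωB97M-V/def2-TZVP//B3LYP-D3(BJ)/def2-SVP in the gas phase goes down by 2.5 kcal/mol, from 13.3 kcal/mol to 10.8 kcal/mol.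

On to each member's transition state. The varied group hangs off the methylene on C8. How far has O2-C8 come in each member, then, and how far C1-C5? What charge sits on C8 and O2, and then on C5 and C1? Charges are IAO charges and bond orders are Wiberg bond orders in the IAO basis, at B3LYP-D3(BJ)/def2-SVP. Placing both structures on the path comes first: the transition state is early in both members. For the two new bonds and the four atoms they join, the two members are about the same in the share of its change in bond order that C1-C5 has made, the share of its change in bond order that O2-C8 has made, the charge on C1, the charge on O2, the charge on C5 and the charge on C8, all at the transition state.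

Next, the end of the step. Where does each member land once the ring has closed? Here the reaction energy in electronic energy between the separate, relaxed molecules of the two sides at ωB97M-V/def2-TZVP//B3LYP-D3(BJ)/def2-SVP in the gas phase for the ethoxycarbonyl member, -54.6 kcal/mol, is lower than that for the methoxymethyl member, -52.3 kcal/mol.

Last entry for these notes: in the calculation, the barrier in electronic energy above the separated molecules at B3LYP-D3(BJ)/def2-SVP in the gas phase for the ethoxycarbonyl member, 4.8 kcal/mol, is lower than that for the methoxymethyl member, 6.6 kcal/mol.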